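Let us put the step on the board and read it: `[N-:2]=[N+:7]=[O:5].COC(OC)[C:3]1=[CH:1]CCC1>>COC(OC)[C@@:3]12CCC[C@@H:1]1[N:2]=[N:7][O:5]2`.

We begin at the alkene carbons of the ring. C3 carries the dimethoxymethyl group, a carbon with two methoxy groups on it, and C3 has no hydrogen. C1, its neighbour in the ring of five carbons, carries one hydrogen and a ring methylene. In the other molecule, N2 is the end nitrogen with the formal negative charge, N7 is the central nitrogen with the formal positive charge, and O5 is the other end.

As drawn, from left to right, this step is a 1,3-dipolar cycloaddition of nitrous oxide to an alkene.

Two new bonds form, O5-C3 and N2-C1. In the drawing, C3-C1 drops to a single bond and O5-N7 drops to a single bond. At the saddle point the reacting atoms form a ring of five atoms. The saddle point and the minima on both sides are optimised at B3LYP-D3(BJ)/def2-SVP, and every other level here is a single point on those geometries.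

We have one set of structures and several energies for it. What does each level do to the barrier, and by how much? How high does the barrier stand at each level? And where does the reaction energy lie?

The level is B3LYP-D3(BJ)/def2-SVP in the gas phase, the energies are given in electronic energy and a barrier is counted from the separated molecules, unless something else is named. We start with B3LYP/6-31G(d) and B3LYP/def2-SVP, and then turn to M06-2X/def2-TZVP, ωB97M-V/def2-TZVP and ωB97X-D/def2-TZVP.

With the first of them, set against B3LYP-D3(BJ)/def2-SVP, B3LYP/6-31G(d)//B3LYP-D3(BJ)/def2-SVP raises the barrier, counted from the separated molecules, by 5.1 kcal/mol; both barriers are in electronic energy in the gas phase. Beside it on the board we write that set against B3LYP-D3(BJ)/def2-SVP, B3LYP/def2-SVP//B3LYP-D3(BJ)/def2-SVP raises the barrier, counted from the separated molecules, by 6.9 kcal/mol; both barriers are in electronic energy in the gas phase. Turning to the third, set against B3LYP-D3(BJ)/def2-SVP, M06-2X/def2-TZVP//B3LYP-D3(BJ)/def2-SVP raises the barrier, counted from the separated molecules, by 8.7 kcal/mol; both barriers are in electronic energy in the gas phase. For the fourth, set against B3LYP-D3(BJ)/def2-SVP, ωB97M-V/def2-TZVP//B3LYP-D3(BJ)/def2-SVP raises the barrier, counted from the separated molecules, by 5.6 kcal/mol; both barriers are in electronic energy in the gas phase. And for the fifth, set against B3LYP-D3(BJ)/def2-SVP, ωB97X-D/def2-TZVP//B3LYP-D3(BJ)/def2-SVP raises the barrier, counted from the separated molecules, by 8.9 kcal/mol; both barriers are in electronic energy in the gas phase.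

Only now do we write down the barriers themselves, in the same order of levels. For the geometry's own level, the calculation gives a barrier of 19.7 kcal/mol at B3LYP-D3(BJ)/def2-SVP in the gas phase, in electronic energy, above the separated molecules. Then the board carries a barrier of 24.8 kcal/mol at B3LYP/6-31G(d)//B3LYP-D3(BJ)/def2-SVP in the gas phase, in electronic energy, above the separated molecules. Beside it stands a barrier of 26.6 kcal/mol at B3LYP/def2-SVP//B3LYP-D3(BJ)/def2-SVP in the gas phase, in electronic energy, above the separated molecules. The third single point shows a barrier of 28.4 kcal/mol at M06-2X/def2-TZVP//B3LYP-D3(BJ)/def2-SVP in the gas phase, in electronic energy, above the separated molecules. For the fourth we note a barrier of 25.3 kcal/mol at ωB97M-V/def2-TZVP//B3LYP-D3(BJ)/def2-SVP in the gas phase, in electronic energy, above the separated molecules. The fifth single point has a barrier of 28.6 kcal/mol at ωB97X-D/def2-TZVP//B3LYP-D3(BJ)/def2-SVP in the gas phase, in electronic energy, above the separated molecules.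

Now the two ends of the path, on the same structures and in the same order. The geometry's own level comes to a -14.5 kcal/mol reaction energy at B3LYP-D3(BJ)/def2-SVP in the gas phase, in electronic energy, between the separate, relaxed molecules of the two sides. Next on the board stands a -12.3 kcal/mol reaction energy at B3LYP/6-31G(d)//B3LYP-D3(BJ)/def2-SVP in the gas phase, in electronic energy, between the separate, relaxed molecules of the two sides. Beside it we write a -8.8 kcal/mol reaction energy at B3LYP/def2-SVP//B3LYP-D3(BJ)/def2-SVP in the gas phase, in electronic energy, between the separate, relaxed molecules of the two sides. The third single point shows a -15.6 kcal/mol reaction energy at M06-2X/def2-TZVP//B3LYP-D3(BJ)/def2-SVP in the gas phase, in electronic energy, between the separate, relaxed molecules of the two sides. The fourth has a -18.4 kcal/mol reaction energy at ωB97M-V/def2-TZVP//B3LYP-D3(BJ)/def2-SVP in the gas phase, in electronic energy, between the separate, relaxed molecules of the two sides. For the fifth we note a -13.0 kcal/mol reaction energy at ωB97X-D/def2-TZVP//B3LYP-D3(BJ)/def2-SVP in the gas phase, in electronic energy, between the separate, relaxed molecules of the two sides.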